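`C[C:6](/[CH:2]=[CH:4]/C1OCCO1)=[N+:1]=[N-:3]`

C6 carries a methyl group and a diazo unit, in which N1 is bonded to C6 and N3 stands at the open end. The formal positive charge is on N1 and the formal negative charge on N3. C6 is also bonded to C2, and C2 is joined by a double bond to C4, so that a chain runs from N3 through N1, C6 and C2 to C4. C4 bears one hydrogen and a dioxolane ring. That ring has five members, two of them oxygen atoms, and it is attached through the carbon between the two oxygens.

The reaction as drawn is `C[C:6](/[CH:2]=[CH:4]/C1OCCO1)=[N+:1]=[N-:3]>>C[C:6]1=[CH:2][C@@H:4](C2OCCO2)[N:3]=[N:1]1`. The step drawn here, read from left to right, is a 1,5-electrocyclisation of a vinyldiazo compound to a 3H-pyrazole.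

One bond forms, C4-N3, and it closes a new ring through the two ends of that chain. The product has two rings of five members each. N1 stays bonded to C6 and N3 stays bonded to N1, so the atoms of the new ring, in order, are C6, C2, C4, N3 and N1. In the drawing, C2-C6 rises to a double bond, and C4-C2 and N1-C6 each drop to a single bond. The hydrogen on C2 stays in place, and no bond breaks in the step as drawn. C4 becomes a stereocentre, still bearing its hydrogen and the dioxolane ring. The dioxolane ring takes part in no drawn bond change, and neither does the methyl group. The product as drawn carries no formal charges.

Unless something else is named, barriers are counted from the minimum at the reactant end of the path and given in electronic energy, in the gas phase, at B3LYP-D3(BJ)/def2-SVP. The bond orders are of Wiberg's kind, in the IAO basis and the charges are IAO charges.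

The atoms to look at along the path are C4 and N3, the two ends of the bond that forms. Once 3% of the stretch of the path in which the bonds change lies behind, the electronic energy at B3LYP-D3(BJ)/def2-SVP in the gas phase has come to 17.0 kcal/mol above the minimum at the reactant end of the path; C4-N3 measures 2.61 Å (bond order 0.14).

Where does the transition state lie? The transition state comes at 38% of the stretch of the path in which the bonds change. How high is that saddle point? The step carries a 23.6 kcal/mol barrier at B3LYP-D3(BJ)/def2-SVP in the gas phase, in electronic energy, above the minimum at the reactant end of the path. Alongside it stands a 23.6 kcal/mol barrier at ωB97M-V/def2-TZVP//B3LYP-D3(BJ)/def2-SVP in the gas phase, in electronic energy, above the minimum at the reactant end of the path. How far has the bond change come at the transition state? Judged by how far the bond change has come at the transition state, 36% (under 40% early, over 60% late), the transition state is early; the per cent of the stretch says where it lies on the way, which is another measure. The path runs in one stage. And how far along the stretch does C4-N3 reach the midpoint of its change? C4-N3 is half changed at 48% of the stretch of the path in which the bonds change.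

The same two atoms, C4 and N3, are the ones to read again. Once 96% of the stretch of the path in which the bonds change lies behind, the electronic energy at B3LYP-D3(BJ)/def2-SVP in the gas phase has come to 6.0 kcal/mol above the minimum at the reactant end of the path; C4-N3 measures 1.59 Å (bond order 0.94). At 96% of that stretch the path is not yet at its end: the energy there lies 15.8 kcal/mol above the minimum at the product end of the path. The calculation gives a reaction energy of -9.8 kcal/mol at B3LYP-D3(BJ)/def2-SVP in the gas phase, in electronic energy, between the minima at the two ends of the path. This step's reaction energy is better taken from ωB97M-V/def2-TZVP, which on the same geometries gives -17.1 kcal/mol.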